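Reading the groups at the reacting atoms off the drawn reaction: `CO[C:6]1=[CH:2]C[CH:8]=[CH:4]1.N#C[C:5]#[CH:1]>>CO[C:6]1=[CH:4][C@H:8]2C[C@@H:2]1[CH:1]=[C:5]2C#N`. As drawn, from left to right, this step is a Diels-Alder reaction with an alkyne as the dienophile. The diene `CO[C:6]1=[CH:2]C[CH:8]=[CH:4]1` is a five-membered carbon ring with two double bonds, C2-C6 and C4-C8, joined through the single bond C6-C4. The methoxy group sits directly on C6, an inner carbon of the diene, and C4, the other inner carbon, carries one hydrogen. The diene ends are C2 and C8, each with one hydrogen, and the one unlabelled ring carbon, a methylene, links them. C2 is bonded to the methoxy-bearing carbon; C8 is separated from it by C4. The alkyne `N#C[C:5]#[CH:1]` has a cyano group directly on C5 and one hydrogen on C1, and both of these alkyne carbons react.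

Two bonds form: C2-C1 and C8-C5. The hydrogen-bearing alkyne carbon C1 joins the diene end next to the methoxy-bearing carbon, and the cyano-bearing C5 joins the other diene end. At the saddle point, C1, C2, C6, C4, C8 and C5 make up a ring of six atoms. In the diene, C2-C6 and C4-C8 each drop to a single bond, and C6-C4 rises to a double bond. C1-C5 drops from a triple to a double bond.

What is new in the product `CO[C:6]1=[CH:4][C@H:8]2C[C@@H:2]1[CH:1]=[C:5]2C#N` is a six-membered carbon ring, with the methylene as a bridge across it from C2 to C8. C2 and C8 each now bear one hydrogen and three carbons, the methoxy group stands on the double bond C6-C4, and the cyano group stands on the double bond C1-C5.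

Both barriers are electronic energies in the gas phase, counted from the separated molecules, on geometries from B3LYP-D3(BJ)/def2-SVP. Between B3LYP/def2-SVP and B3LYP-D3(BJ)/def2-SVP this step's barrier moves by -6.9 kcal/mol: from 16.1 kcal/mol to 9.2 kcal/mol. Its class, 78 steps computed alike, has a median of -8.5 kcal/mol for that change, with eight of ten from -9.8 kcal/mol to -7.3 kcal/mol: this step lies over the upper end of that span. A next step of this class computed alike: its barrier at B3LYP/def2-SVP plus the class's median, give or take 1.3 kcal/mol, is what to expect at B3LYP-D3(BJ)/def2-SVP: it held in eight of ten or more of these steps. For this step the sum did not come within the allowance: 7.6 kcal/mol, 1.6 kcal/mol from its barrier at B3LYP-D3(BJ)/def2-SVP; without the median added the miss is 6.9 kcal/mol; this step is one of the 78 steps counted. With the geometries unchanged, a better level, ωB97M-V/def2-TZVP, gives this step a barrier of 16.3 kcal/mol.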